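I read the drawing first: `COC(=O)[C@@:2]12[C@H](CO)[C@@H](C)[C@@H:1]([CH:5]=[CH:9]1)[O:3][C:6]2=O>>COC(=O)[C:2]1=[CH:9][CH:5]=[CH:1][C@H](C)[C@H]1CO.O=[C:6]=[O:3]`. C2 is a quaternary bridgehead carbon. It carries the ester group, and it is bonded to C6, to C9 and to the ring carbon with the hydroxymethyl group. C6 is the lactone carbonyl carbon, and O3 links it to C1. C1 is the other bridgehead. It bears one hydrogen and is bonded to C5 and to the ring carbon with the methyl group. C5 and C9 are the two ends of the ring alkene.

The step drawn here, read from left to right, is a retro-Diels-Alder loss of carbon dioxide from the bicyclic adduct of a 2-pyrone and an alkene.

Now I commit to the bonds. Two bonds break: C2-C6 and C1-O3. C2-C9 rises to a double bond. C5-C1 rises to a double bond. C9-C5 drops to a single bond. O3-C6 rises to a double bond in the carbon dioxide that leaves.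

From the structures alone, the forecaster expected a path of one stage, with a single asynchronous transition state and no intermediate. The forecaster reasoned that the lone pairs on O3 would assist the loss of C1-O3. It reasoned that allylic character would develop at C1 early. The forecaster thought that C2-C6 would be stiffer, and that its cleavage would pay off only once the diene had started to form. So C1-O3 should run ahead of C2-C6. The forecaster judged that a moderate driving force in electronic energy would leave the transition state central. The forecaster guessed a value for the barrier as well.

Now I follow the path. What follows is electronic energy at B3LYP-D3(BJ)/def2-SVP in the gas phase wherever nothing else is named, with each barrier counted from the minimum at the reactant end of the path. The bond orders are of Wiberg's kind, in the IAO basis.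

I fix on C2-C6 and C1-O3. In the calculation, at 24% of the stretch of the path in which the bonds change the electronic energy at B3LYP-D3(BJ)/def2-SVP in the gas phase is 19.7 kcal/mol above the minimum at the reactant end of the path, with C2-C6 at 1.66 Å (bond order 0.79), C1-O3 at 1.85 Å (0.64).

Where does the transition state lie? The transition state comes at 50% of the stretch of the path in which the bonds change. On position, the blind forecast that the transition state would be central holds: judged by how far the bond changes have come at the transition state, 55% on average (under 40% early, over 60% late), the transition state is central; the per cent of the stretch says where it lies on the way, which is another measure.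

Now the two breaking bonds, each on its own. C1-O3 reaches half of its change at 40% of the stretch of the path in which the bonds change. C2-C6 reaches half of its change at 54% of that stretch. At the transition state, C2-C6 is less advanced than C1-O3.

Do these two bonds change one after the other? The blind forecast that C1-O3 would change before C2-C6 along the path has the numbers leaning in its favour: they put C1-O3 ahead, though not by enough on every measure for a firm call.

Is there any stop on the way? The forecast that the path would run in one stage holds: the path runs in one stage.

How high is the pass? The climb comes out as a barrier in electronic energy above the minimum at the reactant end of the path at ωB97M-V/def2-TZVP//B3LYP-D3(BJ)/def2-SVP in the gas phase that comes to 36.0 kcal/mol. For the path itself I take a barrier in electronic energy above the minimum at the reactant end of the path at B3LYP-D3(BJ)/def2-SVP in the gas phase that comes to 29.2 kcal/mol. The blind forecast of 31.0 kcal/mol for the barrier in electronic energy above the minimum at the reactant end of the path at B3LYP-D3(BJ)/def2-SVP in the gas phase came out 1.8 kcal/mol too high, which counts as a hit.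

I return to C2-C6 and C1-O3. Then, on the computed path, at 98% of the stretch of the path in which the bonds change the electronic energy at B3LYP-D3(BJ)/def2-SVP in the gas phase is 8.3 kcal/mol above the minimum at the reactant end of the path, with C2-C6 at 2.45 Å (bond order 0.07), C1-O3 at 2.37 Å (0.03). The point at 98% of that stretch is not the path's end: its energy stands 21.4 kcal/mol above the minimum at the product end of the path. The calculation gives a -13.1 kcal/mol reaction energy in electronic energy between the minima at the two ends of the path at B3LYP-D3(BJ)/def2-SVP in the gas phase.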